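`O=[S@@:4](c1ccc(OC(F)(F)F)cc1)[O:7][CH2:5][CH:3]=[CH2:1]`

The sulfur S4 carries an aryl ring with a trifluoromethoxy group at the para position, one doubly bonded oxygen, and O7. O7 is bonded to the allyl chain: C5 is a methylene, C3 is the inner alkene carbon, and C1 is the methylene end of the double bond. The step as drawn is `O=[S@@:4](c1ccc(OC(F)(F)F)cc1)[O:7][CH2:5][CH:3]=[CH2:1]>>O=[S@:4](c1ccc(OC(F)(F)F)cc1)([CH2:1][CH:3]=[CH2:5])=[O:7]`.

The step drawn here, read from left to right, is a [2,3] rearrangement of an allyl sulfinate to an allyl sulfone.

Across the arrow, C1-S4 forms as a new bond and C5-O7 breaks. C1-C3 drops to a single bond, while C3-C5 rises to a double bond and O7-S4 rises to a double bond. S4, O7, C5, C3 and C1 make up a ring of five atoms at the transition state.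

From these structures the forecaster reasoned that the sulfone would pay off with two very strong sulfur-oxygen multiple bonds. It expected a strongly downhill step. The forecaster judged the alkene end at C1 unactivated. It thought the sulfur a soft nucleophile and the sulfinate oxygen a good leaving group. It reasoned that the electron-poor aryl ring would make sulfur less nucleophilic and nudge the barrier up.

One saddle point can carry several barrier numbers, all correct, and each needs its terms named. Here, barriers are counted from the reactant at its lowest located minimum; unless something else is named they are given in electronic energy, in the gas phase, at ωB97M-V/def2-TZVP//B3LYP-D3(BJ)/def2-SVP. The calculation arrives at a barrier of 35.0 kcal/mol in electronic energy above the reactant at its lowest located minimum at ωB97M-V/def2-TZVP//B3LYP-D3(BJ)/def2-SVP in the gas phase. Concerning that climb, the blind forecast of 26.0 kcal/mol for the barrier in electronic energy above the reactant at its lowest located minimum at ωB97M-V/def2-TZVP//B3LYP-D3(BJ)/def2-SVP in the gas phase lies 9.0 kcal/mol under the calculated value.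

The first correction to this bare number leaves a barrier of 34.1 kcal/mol in electronic energy with zero-point energy above the reactant at its lowest located minimum at ωB97M-V/def2-TZVP//B3LYP-D3(BJ)/def2-SVP in the gas phase. Next on the ladder stands a barrier of 33.6 kcal/mol in enthalpy above the reactant at its lowest located minimum at ωB97M-V/def2-TZVP//B3LYP-D3(BJ)/def2-SVP in the gas phase. One further rung brings a barrier of 35.0 kcal/mol in free energy (harmonic, 1 atm) above the reactant at its lowest located minimum at ωB97M-V/def2-TZVP//B3LYP-D3(BJ)/def2-SVP in the gas phase. A different handling of the soft vibrations yields a barrier of 34.6 kcal/mol in free energy (low modes after Grimme, 1 atm) above the reactant at its lowest located minimum at ωB97M-V/def2-TZVP//B3LYP-D3(BJ)/def2-SVP in the gas phase.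

The standard state of a free energy for a dissolved species is the fixed concentration at which that species is taken to stand, in place of the fixed pressure used for a gas. Changing that reference leaves a barrier of 35.0 kcal/mol in free energy (harmonic, 1 M) above the reactant at its lowest located minimum at ωB97M-V/def2-TZVP//B3LYP-D3(BJ)/def2-SVP in the gas phase. The soft-vibration handling then gives a barrier of 34.6 kcal/mol in free energy (low modes after Grimme, 1 M) above the reactant at its lowest located minimum at ωB97M-V/def2-TZVP//B3LYP-D3(BJ)/def2-SVP in the gas phase.

What remains is where the step leads. The path ends with a reaction energy in electronic energy between the minima at the two ends of the path at ωB97M-V/def2-TZVP//B3LYP-D3(BJ)/def2-SVP in the gas phase that comes to -12.3 kcal/mol. The geometry method reports a reaction energy in electronic energy between the minima at the two ends of the path at B3LYP-D3(BJ)/def2-SVP in the gas phase that comes to 2.1 kcal/mol. The calculation also has a reaction energy in electronic energy between the separate, relaxed molecules of the two sides at ωB97M-V/def2-TZVP//B3LYP-D3(BJ)/def2-SVP in the gas phase that comes to -13.0 kcal/mol. The blind forecast of -21.0 kcal/mol for the reaction energy in electronic energy between the separate, relaxed molecules of the two sides at ωB97M-V/def2-TZVP//B3LYP-D3(BJ)/def2-SVP in the gas phase lies 8.0 kcal/mol under the calculated value.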